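What does it cost the radical carbon of the substrate to bond to the methylene end of the acrylonitrile? Here is the reaction as drawn: `c12c(cccc1-c1oc(cc1)C(NC[CH:3]N)=O)cccc2.[CH:1](=[CH2:4])C#N>>N(C[C@H:3](N)[CH2:4][CH:1]C#N)C(c1oc(-c2cccc3c2cccc3)cc1)=O`. The step is an addition of a carbon radical to an alkene that bears an acceptor group.

What can you read off the drawing? One bond forms, C3-C4, and none breaks. C3 is the radical carbon of the substrate. It carries the amino group, a hydrogen and a methylene group, and that methylene group links it to the amide nitrogen. The five-membered ring with its oxygen and the naphthalene unit stand beyond the amide. Now the other partner: C1 carries the cyano group and C4 is the methylene end. C4-C1 turns into a single bond, and in the product C1 is the radical carbon, next to the cyano group.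

So what is open? How close are C3 and C4 in the transition state? What happens to C4-C1 there? How high does the barrier lie, and where does the step finish?

Take the new bond. The calculation yields C3-C4 of length 2.36 Å in the transition structure, against C3-C4 measuring 1.55 Å in the path's last minimum. And the alkene bond? Here you have C4-C1 measuring 1.33 Å at the path's start, C4-C1 measuring 1.36 Å at the transition state and C4-C1 measuring 1.49 Å at the path's product end.

Now the energies: the measure is gas-phase electronic energy, from the partners' complex. The source of both energies and geometries is OrbMol v2, which is a neural network potential.

How high is it, then? This step has a 4.4 kcal/mol barrier. And where does it finish? The computation returns a -18.6 kcal/mol reaction energy from one end of the path to the other. The barrier starts from a single arrangement and conformer of the partners, and a lower one is not ruled out. The potential imitates ωB97M-V in def2-TZVPD.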